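I begin with the drawing: `C[B:6](c1ccccc1)[CH2:5][C:9]#[N:8]>>C[B:6](c1ccccc1)[N:8]=[C:9]=[CH2:5]`. Boron B6 carries a methyl group and a phenyl group, and its third bond goes to C5. C5 is a methylene carbon. It is bonded to C9, the carbon of the cyano group, and N8 is the end of that group. On the right, B6 keeps the methyl group and the phenyl group, and its third bond goes to N8.

So B6-N8 forms and B6-C5 breaks. C5-C9 rises to a double bond. C9-N8 is drawn triple on the left and double on the right. The step drawn here, read from left to right, is a 1,3 shift of boron from carbon to nitrogen in alpha-boryl nitriles.

The saddle point and the minima on both sides were optimised at B3LYP-D3(BJ)/def2-SVP. Each other level here is a single point on those structures. How high is the climb? What does each other level give for it? And what lies between the two ends of the step?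

The level is B3LYP-D3(BJ)/def2-SVP in the gas phase, the energies are given in electronic energy and a barrier is counted from the reactant at its lowest located minimum, unless something else is named.

I start with the level of the optimisation, where the calculation has a barrier that comes to 27.8 kcal/mol above the reactant at its lowest located minimum, in electronic energy at B3LYP-D3(BJ)/def2-SVP in the gas phase. Now I change the basis set and keep the first part of the level's name. This single point yields a barrier that comes to 28.4 kcal/mol above the reactant at its lowest located minimum, in electronic energy at B3LYP-D3(BJ)/6-31G(d)//B3LYP-D3(BJ)/def2-SVP in the gas phase. Then I change the functional and the basis set. Here I find a barrier that comes to 25.3 kcal/mol above the reactant at its lowest located minimum, in electronic energy at PBE0-D3(BJ)/def2-TZVP//B3LYP-D3(BJ)/def2-SVP in the gas phase.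

Now the two ends of the step, in the same order of levels. I begin with a reaction energy of -7.3 kcal/mol between the reactant and the product, each at its lowest located minimum, in electronic energy at B3LYP-D3(BJ)/def2-SVP in the gas phase. The next single point yields a reaction energy of -3.5 kcal/mol between the reactant and the product, each at its lowest located minimum, in electronic energy at B3LYP-D3(BJ)/6-31G(d)//B3LYP-D3(BJ)/def2-SVP in the gas phase. The last one yields a reaction energy of -4.2 kcal/mol between the reactant and the product, each at its lowest located minimum, in electronic energy at PBE0-D3(BJ)/def2-TZVP//B3LYP-D3(BJ)/def2-SVP in the gas phase.

I return to the barrier and set each single point beside the level of the optimisation. Going from B3LYP-D3(BJ)/def2-SVP to B3LYP-D3(BJ)/6-31G(d)//B3LYP-D3(BJ)/def2-SVP, in electronic energy in the gas phase, moves the barrier, counted from the reactant at its lowest located minimum, by 0.6 kcal/mol: the two values count as about the same. That leaves one level. Going from B3LYP-D3(BJ)/def2-SVP to PBE0-D3(BJ)/def2-TZVP//B3LYP-D3(BJ)/def2-SVP, in electronic energy in the gas phase, lowers the barrier, counted from the reactant at its lowest located minimum, by 2.5 kcal/mol.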